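The bonds that have to be made and broken stand in `C[C:3](C(O)[CH:8]([C:5](=O)O)[NH2:6])=[O:4]>>[H]/[N:6]=[CH:8]/C(O)[C:3](C)([OH:4])[C:5](=O)O`: C5-C3 forms, O4-H6 forms, C8-C5 breaks and N6-H6 breaks. A carbon-carbon bond forms, a hydrogen-oxygen bond forms, a carbon-carbon bond breaks, a hydrogen-nitrogen bond breaks, a carbon-nitrogen single bond becomes a double bond and a carbon-oxygen double bond becomes a single bond: this pattern the step shares with the other members of its class, steps that start from one molecule, all from a public data set, all recomputed alike. Membership goes by the changing bonds and by which of them share an atom, not by what else the molecule bears; the largest member has 10 non-hydrogen atoms. The reactant is an open chain of five carbon atoms. C3 is a ketone carbon: it carries the double bond to O4, a methyl group and a carbon that bears a hydroxyl group. That hydroxyl-bearing carbon links C3 to C8. C8 carries one hydrogen, the amino nitrogen N6 and C5, the carbon of a carboxylic acid group. N6 bears two hydrogens, and H6 is one of them. C3 and C8 are not neighbours, as one carbon stands between them. The carboxylic acid group passes from C8 to C3 across that carbon, while H6 passes from N6 to O4. C8-N6 rises to a double bond and C3-O4 drops to a single bond. At the saddle point the reacting atoms C3, O4, H6, N6, C8 and C5 form a ring of six atoms. In the product, C8 and N6 make up an imine at the end of the chain, each of the two atoms bearing one hydrogen. C3 is now a tertiary alcohol carbon, and it bears the new hydroxyl group through O4 and the carboxylic acid group through C5. Barriers from the minimum at the reactant end of the path, in electronic energy, in the gas phase, on geometries optimised at B3LYP-D3(BJ)/def2-SVP. The barrier of this step: 57.4 kcal/mol at B3LYP-D3(BJ)/def2-SVP; 62.1 kcal/mol at ωB97M-V/def2-TZVP; the move, +4.7 kcal/mol. Eight of ten of the 60 steps of its class computed alike show a move between +2.3 kcal/mol and +8.0 kcal/mol, with a median of +4.8 kcal/mol: this step lies inside that span. What carries over to a next step computed alike is the barrier at B3LYP-D3(BJ)/def2-SVP plus the class's median, with an allowance of 3.2 kcal/mol, as an estimate of the barrier at ωB97M-V/def2-TZVP: eight of ten or more of the counted steps lay inside. This step's own two misses: 4.7 kcal/mol with nothing added, 0.1 kcal/mol with the median added (62.2 kcal/mol against 62.1 kcal/mol); the second is within the allowance. This step is one of the 60 steps counted.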